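I begin with the drawing. I read the chloro member as drawn: `Cl[C:3]([CH:1]=[C:9]=[O:4])=[O:5].N#Cc1cccc([CH:2]=[O:7])c1>>N#Cc1cccc([C@H:2]2[O:5][C:3](Cl)=[CH:1][C:9](=[O:4])[O:7]2)c1`. C3 carries the chlorine and the carbonyl oxygen O5. C1 links C3 to the ketene carbon C9, which carries O4. The other molecule brings the aldehyde carbon C2 and its oxygen O7, with a cyano group on the ring. The methyl member swaps `[O:4]=[C:9]=[CH:1][C:3](=[O:5])Cl` for `C[C:3](=[O:5])[CH:1]=[C:9]=[O:4]`. That is the one change: a methyl group takes the place of the chlorine on C3. Two bonds form: O5-C2 and C9-O7. The product holds a ring of six atoms. The varied group sits on C3, right next to O5, an atom that takes a new bond.

What should that swap do? The forecaster reasoned that the attack of O7 on C9 would be the demanding part. It expected the cyano group to make O7 a poor nucleophile. It expected chlorine to make C9 more electrophilic and methyl to make it less so. The forecaster argued that the nucleophilicity lost at O5 would cost less than the gain at C9. The forecaster concluded that the chloro member would have the lower barrier and guessed a size for the gap.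

The level is ωB97M-V/def2-TZVP//B3LYP-D3(BJ)/def2-SVP in the gas phase and the energies are given in electronic energy, unless something else is named; a barrier is counted from the separated molecules. On which member comes out with which barrier, the blind forecast that the chloro member would have the lower barrier does not hold: the barrier in electronic energy above the separated molecules at ωB97M-V/def2-TZVP//B3LYP-D3(BJ)/def2-SVP in the gas phase for the chloro member, 5.3 kcal/mol, is higher than that for the methyl member, 3.6 kcal/mol. The blind forecast of 2.0 kcal/mol for the gap by which the chloro member would lie below the other, both barriers taken in electronic energy above the separated molecules at ωB97M-V/def2-TZVP//B3LYP-D3(BJ)/def2-SVP in the gas phase, came out 3.7 kcal/mol too large. With chlorine on C3, the barrier in electronic energy above the separated molecules at ωB97M-V/def2-TZVP//B3LYP-D3(BJ)/def2-SVP in the gas phase of the chloro member lies 1.7 kcal/mol above that of the methyl member. I check the level used for the geometries too. The barrier in electronic energy above the separated molecules at B3LYP-D3(BJ)/def2-SVP in the gas phase for the methyl member, -2.0 kcal/mol, is lower than that for the chloro member, 0.9 kcal/mol.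

Now I go to the two transition states, one bond at a time. O5 is bonded to C3, the carbon with the varied group. I ask about O5-C2 now. O5-C2 at the transition state of the methyl member, 2.21 Å, and that bond at the transition state of the chloro member, 2.19 Å, are about the same. Then C9-O7, the other forming bond. C9-O7 at the transition state of the chloro member, 1.77 Å, is shorter than that bond at the transition state of the methyl member, 2.03 Å.

Distances are one measure. I want bond orders as well. The bond orders are of Wiberg's kind, in the IAO basis, at B3LYP-D3(BJ)/def2-SVP. In the chloro member, C9-O7 is further along than O5-C2 at the transition state of the chloro member. How evenly do the two bonds change? The synchronicity at the transition state of the chloro member, 0.56, is smaller than that at the transition state of the methyl member, 0.79. And where on the path does each saddle point sit? The transition state is early in both members.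

I also want the end of the step. The reaction energy in electronic energy between the separate, relaxed molecules of the two sides at ωB97M-V/def2-TZVP//B3LYP-D3(BJ)/def2-SVP in the gas phase for the chloro member, -17.5 kcal/mol, is higher than that for the methyl member, -28.7 kcal/mol.

One measure remains, the mean over both forming bonds. The mean share of their change in bond order that the two forming bonds have made at the transition state of the chloro member, 32%, is larger than that at the transition state of the methyl member, 21%. Does that mean share go along with the barrier in this pair?

In this pair the lower barrier in electronic energy above the separated molecules at ωB97M-V/def2-TZVP//B3LYP-D3(BJ)/def2-SVP in the gas phase goes with the smaller mean share of their change in bond order that the two forming bonds have made at the transition state.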